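Can you take me through this step, from the open chain to the ring?

Gladly, and we will go slowly, starting with the structures as drawn: `CO[C:5](=[O:9])[CH-:7][N+:2]#[C:3]c1cccnc1>>CO[c:5]1[o:9][c:3](-c2cccnc2)[n:2][cH:7]1`.

Read the left-hand side atom by atom. C5 is the carbonyl carbon of an ester group: it holds O9 by a double bond and it carries the methoxy group. C5 is also joined to C7, which bears one hydrogen and the formal negative charge. C7 is joined to N2, which bears the formal positive charge. N2 is triply bonded to C3, and C3 carries the pyridine ring. So the atoms O9, C5, C7, N2 and C3 make up an open chain, with O9 at one end and C3 at the other.

Now the right-hand side. It shows a new five-membered ring and carries no formal charges. Going round that ring, we meet O9, C3, N2, C7 and C5, and from C5 we come back to O9. The methoxy group stays on C5, the pyridine ring stays on C3, and C7 keeps its hydrogen.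

The new bond is C3-O9, and it closes the ring. In the drawing, C5-O9 drops to a single bond, N2-C3 drops from a triple to a double bond and C7-C5 rises to a double bond.

The step drawn here, read from left to right, is a ring closure of a C-acyl nitrile ylide to an oxazole.

We need two conventions for the path. For the numbers, energies are given in electronic energy at B3LYP-D3(BJ)/def2-SVP in the gas phase and a barrier is counted from the minimum at the reactant end of the path, unless something else is named. For the bonds, charges are IAO charges and bond orders are Wiberg bond orders in the IAO basis.

Keep your eye on the two chain ends, C3 and O9: at 25% of the stretch of the path in which the bonds change, the electronic energy at B3LYP-D3(BJ)/def2-SVP in the gas phase is 5.8 kcal/mol above the minimum at the reactant end of the path, with C3-O9 at 2.36 Å (bond order 0.17).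

Where does the transition state lie? The transition state comes at 34% of the stretch of the path in which the bonds change.

How high is the barrier? The calculation gives a 6.0 kcal/mol barrier above the minimum at the reactant end of the path, in electronic energy at B3LYP-D3(BJ)/def2-SVP in the gas phase, and beside it a 6.2 kcal/mol barrier above the minimum at the reactant end of the path, in electronic energy at ωB97M-V/def2-TZVP//B3LYP-D3(BJ)/def2-SVP in the gas phase.

How far has the bond change come at the transition state? Judged by how far the bond change has come at the transition state, 18% (under 40% early, over 60% late), the transition state is early; the per cent of the stretch says where it lies on the way, which is another measure.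

At which point of the stretch does the new bond stand midway in its change? C3-O9 has made half of its change by 64% of the stretch of the path in which the bonds change.

As for the shape of the whole, the path has a single stage.

Now return to the ring bond C3-O9: at 99% of the stretch of the path in which the bonds change, the electronic energy at B3LYP-D3(BJ)/def2-SVP in the gas phase is 15.9 kcal/mol below the minimum at the reactant end of the path, with C3-O9 at 1.46 Å (bond order 0.97).

From the point at 99% of that stretch the energy has 7.1 kcal/mol yet to fall to the minimum at the product end of the path. The step has a reaction energy of -23.0 kcal/mol between the minima at the two ends of the path, in electronic energy at B3LYP-D3(BJ)/def2-SVP in the gas phase.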